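`C[C:4](Cl)=[C:8]=O.O=[C:2]=[CH:5]Br`

Let us begin with what sits on the atoms we care about. C4 carries a methyl group and a chlorine, and its neighbour C8 holds an oxygen. In the other molecule C5 carries a bromine and a hydrogen, and its neighbour C2 holds an oxygen. On the board we write `C[C:4](Cl)=[C:8]=O.O=[C:2]=[CH:5]Br>>C[C@:4]1(Cl)[C:8](=O)[C@H:5](Br)[C:2]1=O`.

The step drawn here, read from left to right, is a [2+2] cycloaddition of two ketenes to a cyclobutane-1,3-dione.

We can read the bond changes straight off the drawing. C4-C2 and C8-C5 are the new bonds, while C4-C8 and C5-C2 each drop to a single bond. The product ring has four carbons.

What height should we give the climb from these structures alone? The forecaster reasoned that substitution at both ends should make the barrier higher than for parent ketene. It reasoned that both halogens should keep the barrier down by stabilising the cumulene system, but that premise is mistaken: halogens destabilise a ketene, and stabilising a reactant would by itself raise the barrier. And the energy of the step? The forecaster reasoned that turning two cumulated double bonds into single bonds should release energy. It expected the four-membered ring with its substituted centres to give back part of that gain.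

Now we need a convention: unless something else is named, an energy here is an electronic energy at ωB97M-V/def2-TZVP on geometries from B3LYP-D3(BJ)/def2-SVP in the gas phase, and a barrier is counted from the separated molecules. The calculation finds a 13.7 kcal/mol barrier in electronic energy above the separated molecules at ωB97M-V/def2-TZVP//B3LYP-D3(BJ)/def2-SVP in the gas phase. On the height of the climb, the blind forecast of 20.0 kcal/mol for the barrier in electronic energy above the separated molecules at ωB97M-V/def2-TZVP//B3LYP-D3(BJ)/def2-SVP in the gas phase was 6.3 kcal/mol too high.

We stay at the same saddle point and change the kind of energy. Next on the board comes a 14.5 kcal/mol barrier in electronic energy with zero-point energy above the separated molecules at ωB97M-V/def2-TZVP//B3LYP-D3(BJ)/def2-SVP in the gas phase. Then we write a 14.1 kcal/mol barrier in enthalpy above the separated molecules at ωB97M-V/def2-TZVP//B3LYP-D3(BJ)/def2-SVP in the gas phase. For the following entry we have a 27.1 kcal/mol barrier in free energy (harmonic, 1 atm) above the separated molecules at ωB97M-V/def2-TZVP//B3LYP-D3(BJ)/def2-SVP in the gas phase.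

The treatment after Grimme gives each vibration an entropy between that of a harmonic oscillator and that of a free rotor, the softer the vibration the closer to the rotor, while zero-point energy and enthalpy stay harmonic. With it we reach a 27.8 kcal/mol barrier in free energy (low modes after Grimme, 1 atm) above the separated molecules at ωB97M-V/def2-TZVP//B3LYP-D3(BJ)/def2-SVP in the gas phase. A change of standard state brings us to a 25.2 kcal/mol barrier in free energy (harmonic, 1 M) above the separated molecules at ωB97M-V/def2-TZVP//B3LYP-D3(BJ)/def2-SVP in the gas phase. The last entry on this line is a 25.9 kcal/mol barrier in free energy (low modes after Grimme, 1 M) above the separated molecules at ωB97M-V/def2-TZVP//B3LYP-D3(BJ)/def2-SVP in the gas phase.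

So far our zero has been the two separated molecules. There is a second place to start the count. From it the calculation has a 17.5 kcal/mol barrier in electronic energy above the complex of the two partners at ωB97M-V/def2-TZVP//B3LYP-D3(BJ)/def2-SVP in the gas phase. On the same zero we also note a 20.7 kcal/mol barrier in free energy (harmonic, 1 M) above the complex of the two partners at ωB97M-V/def2-TZVP//B3LYP-D3(BJ)/def2-SVP in the gas phase.

How far apart do the two zeros lie? Counted from the complex of the two partners the barrier in electronic energy at B3LYP-D3(BJ)/def2-SVP in the gas phase is 5.9 kcal/mol higher than counted from the separated molecules. Keep basis-set superposition in mind: with a double-zeta basis, partners that sit close use each other's basis functions, so the complex and the saddle point both come out a few kcal/mol too low relative to the separated molecules.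

Now to where the step leads. We begin with a reaction energy of -29.6 kcal/mol in electronic energy between the minima at the two ends of the path at B3LYP-D3(BJ)/def2-SVP in the gas phase. We then write a reaction energy of -31.3 kcal/mol in electronic energy between the minima at the two ends of the path at ωB97M-V/def2-TZVP//B3LYP-D3(BJ)/def2-SVP in the gas phase. We also have a reaction energy of -35.1 kcal/mol in electronic energy between the separate, relaxed molecules of the two sides at ωB97M-V/def2-TZVP//B3LYP-D3(BJ)/def2-SVP in the gas phase. The blind forecast of -25.0 kcal/mol for the reaction energy in electronic energy between the separate, relaxed molecules of the two sides at ωB97M-V/def2-TZVP//B3LYP-D3(BJ)/def2-SVP in the gas phase was 10.1 kcal/mol too high.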